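In `C1CC[C:9](=[O+:7][BH3-:4])C1>>C1CC[CH:9]([O:7][BH2:4])C1`, the bond to make is H4-C9 and the bond to break is B4-H4: the hydrogen H4 leaves boron and lands on the carbon C9. The starting molecule is cyclopentanone with a borane held on its carbonyl oxygen. Its ring has five carbon atoms. The carbonyl carbon C9 is one of them, double-bonded to O7 and flanked by two ring methylene groups, and it carries no other group. O7 links C9 to B4 and is drawn with a positive charge, B4 with a negative one. B4 holds three hydrogens, H4 among them. In the product, C9 bears the former H4 as its one hydrogen, and C9-O7 drops to a single bond. O7 now joins the cyclopentyl ring to B4, B4 bears two hydrogens beside O7, and the formal charges are gone.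

44 reactions that we have computed ourselves make up a card (the numbers of one class's reactions, counted together) of this reaction's class: each is, as drawn, a hydride shift from boron to carbon in the Lewis adduct of a borane and a carbonyl compound; they all start from the adduct of formaldehyde, an aldehyde whose formyl group stands on a saturated carbon, methyl glyoxylate, or a ketone, and borane or dimethylborane, and have their barrier counted from that adduct, not from the free reactants. Measured from the minimum at the reactant end of the path, every barrier here is an electronic energy at ωB97M-V/def2-TZVP//B3LYP-D3(BJ)/def2-SVP in the gas phase. Eight of ten barriers of the card lie between 11.0 kcal/mol and 14.8 kcal/mol; the median is 13.2 kcal/mol. The card's test on itself: each member is left out in turn and given the median of the others; the mean absolute error is 1.1 kcal/mol, and 82% of the estimates lie within two kcal/mol. Estimated from the other members alone, this reaction's barrier is 13.2 kcal/mol. For this reaction the calculation gives a barrier of 15.1 kcal/mol. This reaction's barrier falls over the upper end of the span of eight of ten of the card's barriers. At 1.9 kcal/mol too low, the estimate's miss is larger than the card's mean error of 1.1 kcal/mol. At the saddle point, the card has H4-C9 between 1.95 Å and 2.12 Å in eight of ten reactions and estimates 2.06 Å; calculated: 2.01 Å; the card has B4-H4 between 1.24 Å and 1.26 Å in eight of ten reactions and estimates 1.24 Å; calculated: 1.24 Å.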